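In the ketone `COC(=O)C[C:6](=[O:4])[CH2:7][Si:8](C)(C)C`, Si8 sits on the methylene carbon C7, C7 is bonded to the carbonyl carbon C6, and C6 carries O4 and a (methoxycarbonyl)methyl group. The ketone `C[Si:8](C)(C)[CH2:7][C:6](C1CC1)=[O:4]` has the same silylated methylene and the same carbonyl, with a cyclopropyl group on C6. Both undergo a shift of silicon from carbon to oxygen, drawn for the first as `COC(=O)C[C:6](=[O:4])[CH2:7][Si:8](C)(C)C>>COC(=O)C[C:6]([O:4][Si:8](C)(C)C)=[CH2:7]` and for the second as `C[Si:8](C)(C)[CH2:7][C:6](C1CC1)=[O:4]>>C[Si:8](C)(C)[O:4][C:6](C1CC1)=[CH2:7]`. Si8-O4 forms and Si8-C7 breaks, while C7-C6 rises to a double bond and C6-O4 drops to a single bond. The varied group stands on C6, the atom bonded to both C7 and O4.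

From these structures the forecaster pictured a transition state with positive character on silicon and an enolate-like fragment across C7, C6 and O4. It reasoned that negative charge would be shared between C7 and O4. The forecaster argued that the cyclopropyl group would donate electron density through its bent bonds and push against that charge. The forecaster expected the (methoxycarbonyl)methyl group to pull density inductively through its methylene. It also expected the ester carbonyl oxygen to offer a weak contact to silicon. The forecaster concluded that the (methoxycarbonyl)methyl member would have the lower barrier and put a figure on the gap.

The level is ωB97M-V/def2-TZVP//B3LYP-D3(BJ)/def2-SVP in the gas phase and the energies are given in electronic energy, unless something else is named; a barrier is counted from the reactant at its lowest located minimum. The blind forecast that the (methoxycarbonyl)methyl member would have the lower barrier does not hold: the barrier in electronic energy above the reactant at its lowest located minimum at ωB97M-V/def2-TZVP//B3LYP-D3(BJ)/def2-SVP in the gas phase for the cyclopropyl member, 30.6 kcal/mol, is lower than that for the (methoxycarbonyl)methyl member, 32.5 kcal/mol. On the size of the gap, the blind forecast of 2.0 kcal/mol for the gap by which the (methoxycarbonyl)methyl member would lie below the other, both barriers taken in electronic energy above the reactant at its lowest located minimum at ωB97M-V/def2-TZVP//B3LYP-D3(BJ)/def2-SVP in the gas phase, came out 3.9 kcal/mol too large. In the calculation, the barrier in electronic energy above the reactant at its lowest located minimum at ωB97M-V/def2-TZVP//B3LYP-D3(BJ)/def2-SVP in the gas phase of the (methoxycarbonyl)methyl member lies 1.9 kcal/mol above that of the cyclopropyl member.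

By bond order is meant the Wiberg bond order in the IAO basis, by charge the IAO charge, at B3LYP-D3(BJ)/def2-SVP. At each transition state the bonds to ask about are Si8-O4 and Si8-C7, with the charges on Si8, C7 and O4 beside them. The two members are about the same in the share of its change in bond order that Si8-O4 has made, the share of its change in bond order that Si8-C7 has made, the charge on Si8, the charge on C7 and the charge on O4, all at the transition state. Within the cyclopropyl member the two silicon bonds can also be set against each other: Si8-C7 and Si8-O4 are about equally far along at the transition state of the cyclopropyl member. On the position along the path, the transition state is central in both members. At the product side of the step, the reaction energy in electronic energy between the separate, relaxed molecules of the two sides at ωB97M-V/def2-TZVP//B3LYP-D3(BJ)/def2-SVP in the gas phase for the cyclopropyl member, -7.4 kcal/mol, is higher than that for the (methoxycarbonyl)methyl member, -10.0 kcal/mol. Beside these stand the barriers from the geometry optimisation itself: the barrier in electronic energy above the reactant at its lowest located minimum at B3LYP-D3(BJ)/def2-SVP in the gas phase for the (methoxycarbonyl)methyl member, 36.6 kcal/mol, is higher than that for the cyclopropyl member, 34.1 kcal/mol.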